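`N[CH:4](O)[O:8][CH:9]=O`

Both reactions share one skeleton. In each reactant C4 carries H4, a hydroxy group and O8, and O8 is bonded to the formyl carbon C9. In each, C9-H4 forms, C4-H4 breaks and C9-O8 breaks, and the four reacting atoms C4, H4, C9 and O8 make up a four-membered ring at the transition state. One product is formaldehyde, `C=O`, in both cases. In the other product C4-O8 rises to a double bond.

What is changed? Only the remaining group on C4. In `NC(O)OC=O` it is an amino group, in `O=COC(O)O` a second hydroxy group. The written-out reaction of the amino member is `N[CH:4](O)[O:8][CH:9]=O>>N[C:4](O)=[O:8].O=[CH2:9]`. The varied group sits directly on an atom that gives up a bond, and one atom away from H4 and O8.

What does this exchange do to the barrier, to the charges in the ring, and to the energy of the products?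

For the barrier a convention is needed: energies are given in electronic energy at B3LYP-D3/TZVP in the gas phase, unless something else is named, and a barrier is counted from the reactant as the data set optimised it on its own. The energies are the RGD1 data set's own, at B3LYP-D3/TZVP; the set assigned each saddle point to its reaction with a trained classifier and reports no path followed from any of them at a DFT level; bond orders and charges are ours, at B3LYP-D3(BJ)/def2-SVP on the data set's geometries. The calculation gives this for the exchange: going from the amino member to the hydroxy member raises the barrier in electronic energy at B3LYP-D3/TZVP in the gas phase (above the reactant as the data set optimised it on its own) by 4.8 kcal/mol, from 54.9 kcal/mol to 59.7 kcal/mol.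

Where does each transition state lie between its two sides? A word on the quantities comes in here: the bond orders are of Wiberg's kind, in the IAO basis and the charges are IAO charges, at B3LYP-D3(BJ)/def2-SVP on the data set's geometries. By these quantities, the transition state is central in both members.

The varied group stands on C4. What charge does this carbon carry at the saddle point? The calculation finds that the charge on C4 at the transition state of the hydroxy member, 0.62 e, is more positive than that at the transition state of the amino member, 0.54 e.

C4 gives up H4. What charge sits on the hydrogen held between the two carbons? Here the charge on H4 at the transition state of the hydroxy member, 0.03 e, is more positive than that at the transition state of the amino member, 0.00 e.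

The other neighbour of C4 in the ring is O8, which gives up C9. For this oxygen, the charge on O8 at the transition state of the hydroxy member, -0.50 e, is more negative than that at the transition state of the amino member, -0.47 e.

How do the two bonds at C9 compare in the amino member? The calculation says that at the transition state of the amino member, C9-H4 and C9-O8 are about equally far along.

What is left unmoved by the exchange? According to the calculation, the two members are about the same in the mean share of their change in bond order that the three forming and breaking bonds have made, the charge on C9 and the synchronicity, all at the transition state.

What do the products cost in each case? Carbamic acid `NC(=O)O` stands beside formaldehyde in one case, carbonic acid `O=C(O)O` in the other, and the calculation finds that the reaction energy in electronic energy at B3LYP-D3/TZVP in the gas phase (between the molecules of the two sides, each as the data set optimised it on its own) for the amino member, 10.3 kcal/mol, is lower than that for the hydroxy member, 18.2 kcal/mol.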